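Which bonds change in `CC(C)/[CH:6]=[S+:1]/[O-:7].CS/[CH:4]=[CH:2]/C>>CS[C@@H:4]1[C@H:6](C(C)C)[S:1][O:7][C@H:2]1C`, what does its transition state look like, and how high is the barrier?

C6 carries an isopropyl group and a hydrogen and is doubly bonded to S1, which holds the formal positive charge and carries O7, the atom with the formal negative charge. In the alkene, C4 carries a methylthio group and C2 a methyl group, each beside a hydrogen. As drawn, from left to right, this step is a 1,3-dipolar cycloaddition of a sulfine (a thiocarbonyl oxide) to an alkene. This sulfine has two forms, and this step starts from the one with the larger group on carbon across from the oxygen; its barrier and reaction energy count from that form alone. Partner A is `CC(C)/[CH:6]=[S+:1]/[O-:7]`, which bears S1, C6 and O7, and partner B is `C/[CH:2]=[CH:4]/SC`, which bears C2 and C4.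

Two bonds form, C6-C4 and O7-C2, and the product is a five-membered ring of S1, O7, C2, C4 and C6. C6-S1 and C4-C2 each drop to a single bond. What remains open is the shape of the saddle point, the direction in which electrons move, and the cost of bending each partner.

How long are the new bonds at the saddle point? The exo structure holds the reacting atoms in a ring of five atoms, with C6-C4 at 2.18 Å and O7-C2 at 2.12 Å at the transition state. Endo and exo go by the alkene's methyl group here, and not by its thioether group. By bond order is meant the Wiberg bond order in the IAO basis, by charge the IAO charge, at B3LYP-D3(BJ)/def2-SVP. How far have these bonds come by that measure? The optimised structure has C6-C4 with a bond order of 0.41 at the transition state and O7-C2 with a bond order of 0.34. The two drawn double bonds stand at C4-C2 with a bond order of 1.44 and C6-S1 with a bond order of 1.27. In the calculation, the two forming bonds have made 39% of their change in bond order on average. This is an early transition state, with a synchronicity of 0.93 at the transition state between the two forming bonds. Along the path the bonds change in one stage.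

Which partner gives electrons? Partner B has given up 0.14 e of charge at the transition state, and partner A has taken up 0.14 e of charge at the transition state.

How high is the climb to this point? What follows is electronic energy at ωB97M-V/def2-TZVP on geometries from B3LYP-D3(BJ)/def2-SVP in the gas phase, with each barrier counted from the separated molecules, wherever nothing else is named. The calculation gives a 20.3 kcal/mol barrier at ωB97M-V/def2-TZVP//B3LYP-D3(BJ)/def2-SVP in the gas phase, in electronic energy, above the separated molecules.

What does bending each partner into shape cost, and what does their contact return? The electronic distortion energy of partner B at B3LYP-D3(BJ)/def2-SVP in the gas phase, 10.0 kcal/mol, is smaller than that of partner A, 15.8 kcal/mol. The 15.8 kcal/mol of electronic energy to distort partner A, the 10.0 kcal/mol of electronic energy to distort partner B and the electronic interaction energy of -17.7 kcal/mol between them add up to the barrier of 8.1 kcal/mol in electronic energy above the separated molecules at B3LYP-D3(BJ)/def2-SVP in the gas phase.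

Where does the step end? Across the whole step the calculation finds a -34.1 kcal/mol reaction energy at ωB97M-V/def2-TZVP//B3LYP-D3(BJ)/def2-SVP in the gas phase, in electronic energy, between the separate, relaxed molecules of the two sides.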